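`C[N:7](C)[NH:9][CH2:3][C:5](=O)O`

Which bonds have to be made and broken among N7, N9, C3 and C5? Read them off the reaction: `C[N:7](C)[NH:9][CH2:3][C:5](=O)O>>[NH:9]=[CH2:3].C[N:7](C)[C:5](=O)O`. This step is classed by the bonds that change in it: a carbon-nitrogen bond forms, a carbon-carbon bond breaks, a nitrogen-nitrogen bond breaks and a carbon-nitrogen single bond becomes a double bond; the other members are steps that start from one molecule, taken from a public data set and computed anew, that share this pattern. Of a structure only the changing bonds, and which of them have an atom in common, decide on membership; 9 non-hydrogen atoms is the largest member's size.

What is the starting molecule? You have one open chain, a carboxylic acid with a hydrazine unit on its methylene carbon. N7 carries two methyl groups and is bonded to N9. N9 carries one hydrogen and is bonded to C3. C3 is the methylene carbon, joined to C5, and C5 is the carboxyl carbon with its carbonyl oxygen and its hydroxyl group. Walk along the chain and you meet N7, N9, C3 and C5 in that order, so N7 and C5 are its two reacting ends, with no bond between them in the reactant.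

What happens to each bond? N7-C5 forms, C3-C5 breaks, N7-N9 breaks, and C3-N9 rises to a double bond. And at the saddle point? There the four reacting atoms form a ring of four atoms.

What do you get? Two molecules. One is methanimine, with its new double bond, two hydrogens on C3 and one on N9. The other is dimethylcarbamic acid, in which C5 now bears N7 with its two methyl groups, beside the carbonyl oxygen and the hydroxyl group.

The two barriers are taken from the minimum at the reactant end of the path; one level serves throughout, B3LYP-D3(BJ)/def2-SVP in the gas phase, for geometries and harmonic frequencies too; in this class one molecule passes through the saddle point. Vibrations keep half a quantum each even at absolute zero: the zero-point energy; its change on the way to the saddle point goes into the barrier. The electronic barrier of this step, 62.8 kcal/mol, becomes 60.5 kcal/mol with zero-point energy: the correction amounts to -2.3 kcal/mol. Among 55 steps of this class the correction runs from -3.9 kcal/mol to -1.9 kcal/mol in four cases of five, with -3.0 kcal/mol as its median; the step told here lies inside that range. Taking 3.0 kcal/mol off the electronic barrier of each of these steps gave the one with zero-point energy to within 1.1 kcal/mol in at least four cases in five: the margin to keep. Here: 62.8 kcal/mol less 3.0 kcal/mol leaves 59.8 kcal/mol, against 60.5 kcal/mol computed: 0.7 kcal/mol apart, inside the margin.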